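The bonds to be made and broken stand in the atom labels of the drawing: `C[C:3](C)=[C:9]=O.C[C:4]#[C:6]C>>C[C:3]1(C)[C:9](=O)[C:4](C)=[C:6]1C`. As drawn, from left to right, this step is a [2+2] cycloaddition of a ketene with an alkyne to a cyclobutenone. The ketene is dimethylketene: C3 carries two methyl groups and is double-bonded to C9, which is double-bonded to the oxygen. The alkyne is dimethylacetylene: C4 and C6 share a triple bond, and each carries one methyl group. The product is a single molecule, a tetramethylcyclobutenone with a four-membered carbon ring. C3-C6 is one new bond, and it ties the ketene's dimethyl carbon to one alkyne carbon. C9-C4 is the other new bond, and it ties the ketene's central carbon to the second alkyne carbon. No bond is lost outright. C3-C9 drops to a single bond. C4-C6, a triple bond on the left, is a double bond on the right. On the product side C9 is the ring's ketone carbon. In this class two molecules become one; a single level serves throughout, B3LYP-D3(BJ)/def2-SVP in the gas phase, for geometries and harmonic frequencies too; both reaction energies are differences between the separate, relaxed molecules of the two sides, product side less reactant side; free energies are for ideal gases at 298.15 K, each species at 1 atm. This step's reaction energy: -46.0 kcal/mol in electronic energy, -29.6 kcal/mol in free energy; the correction is +16.4 kcal/mol. The entropy term alone comes to +14.0 kcal/mol: the product is one molecule where two moved and turned freely, and that motion is now vibration; the rest of the correction, +2.4 kcal/mol, is zero-point energy and thermal enthalpy. Across all classes, over 22,021 computed steps in which two molecules become one (none larger than 28 non-hydrogen atoms), the correction has a median of +18.1 kcal/mol, and four in five lie between +16.1 kcal/mol and +19.7 kcal/mol; where no class is known, add 18.1 kcal/mol to the electronic reaction energy and keep a margin of 2.0 kcal/mol. That margin comes from the classes counted, most of them cycloadditions, and does not hold for every class: many steps that join two molecules add only about 15 kcal/mol. Among 76 counted steps of this class the median correction is +15.9 kcal/mol; +15.0 kcal/mol to +17.3 kcal/mol holds four in five; this step's own correction lies inside that range. On a further step of the class the estimate of the reaction energy in free energy is its electronic reaction energy plus 15.9 kcal/mol, give or take 1.4 kcal/mol (how far that range reaches from its median); the margins told here describe the correction's spread, not the reaction energy's accuracy. On this step the coarser rule gives -27.9 kcal/mol against -29.6 kcal/mol computed: 1.7 kcal/mol apart, inside the coarser rule's margin of 2.0 kcal/mol. With the class's median instead, -46.0 kcal/mol plus 15.9 kcal/mol makes -30.1 kcal/mol, 0.5 kcal/mol away from the computed -29.6 kcal/mol, inside the class's margin of 1.4 kcal/mol; the nearer estimate is the class's.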